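`CS(=O)(=O)[N:4]=[N+:9]=[N-:3].COC[C:5](C(=O)OC)=[CH2:6]`

Bonds to make: N4-C5 forms and N3-C6 forms, in the same step, and the new ring closes with them. N4-N9 drops to a single bond, and C5-C6 drops to a single bond. The whole reaction is `CS(=O)(=O)[N:4]=[N+:9]=[N-:3].COC[C:5](C(=O)OC)=[CH2:6]>>COC[C@:5]1(C(=O)OC)[N:4](S(C)(=O)=O)[N:9]=[N:3][CH2:6]1`.

Now the two molecules, atom by atom. The azide is methanesulfonyl azide, `CS(=O)(=O)[N:4]=[N+:9]=[N-:3]`. It is a chain of three nitrogens on a sulfur. N4 is the nitrogen bonded to the sulfur, N9 is the middle nitrogen with the formal positive charge, and N3 is the terminal nitrogen with the formal negative charge. The sulfur also holds two doubly bonded oxygens and a methyl group.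

The alkene is `COC[C:5](C(=O)OC)=[CH2:6]`, with both of its substituents on one carbon. C5 bears a methyl ester group, whose carbonyl carbon sits directly on C5, and a methoxymethyl group, whose methylene carbon sits directly on C5 and whose ether oxygen is one atom further out. C6 is the other alkene carbon, a methylene end with two hydrogens and no substituent.

The product is `COC[C@:5]1(C(=O)OC)[N:4](S(C)(=O)=O)[N:9]=[N:3][CH2:6]1`. Walk round its ring: C5, N4, N9, N3, C6, and back to C5. That makes five ring atoms, three nitrogens and two carbons, and the ring's one double bond joins N9 and N3. The methanesulfonyl group ends up on N4, a ring nitrogen with three single bonds: to the sulfur, to C5 and to N9. The ester and the methoxymethyl group both end up on C5, a ring carbon with no hydrogen and a stereocentre as drawn. C6 is now a ring methylene between C5 and N3.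

A card of this reaction's class is counted over 47 reactions that we have computed ourselves, each with a path that joins its two ends; each is, as drawn, a 1,3-dipolar cycloaddition of an azide to an alkene; all of them are computed here along the path that bonds the substituted carbon of the alkene to the substituted nitrogen of the azide, and pair an azide with a 1,1-disubstituted alkene. At ωB97M-V/def2-TZVP//B3LYP-D3(BJ)/def2-SVP in the gas phase, all energies are electronic; a barrier counts from the separated molecules. On the card the middle eight tenths of the barriers run from 16.1 kcal/mol to 21.1 kcal/mol, around a median of 18.1 kcal/mol. With each member left out in turn, the median of the others misses its barrier by 2.1 kcal/mol on the mean and comes within two kcal/mol for 57% of them. This reaction's own estimate, made without it, is 18.3 kcal/mol. Calculated, the barrier is 16.7 kcal/mol. Against the card's middle eight tenths this barrier lies inside the span. At 1.6 kcal/mol too high, the estimate's miss is about as large as the card's mean error of 2.1 kcal/mol. At the saddle point, N4-C5: between 2.15 Å and 2.27 Å in eight of ten of the card's reactions, 2.20 Å by the card's estimate, 2.21 Å in the calculation; N3-C6: between 1.99 Å and 2.12 Å in eight of ten of the card's reactions, 2.06 Å by the card's estimate, 2.03 Å in the calculation. Judged by how far the bond changes have come, the transition state is early.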